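`C/[CH:2]=[N:7]\[CH:6](O)[N:8](C)C`

The ring of four atoms in which the bonds change at the saddle point consists of C2, N7, C6 and N8, and it belongs to the step `C/[CH:2]=[N:7]\[CH:6](O)[N:8](C)C>>C[CH:2](/[N:7]=[CH:6]/O)[N:8](C)C`. In the reactant C2 carries a methyl group and a double bond to N7, while C6 stands between N7, a hydroxyl group and the dimethylamino nitrogen N8. In the product that nitrogen is bonded to C2, and C6 keeps its hydroxyl group and its link to N7. Read from the drawings, the dimethylamino group moves from C6 to C2 across N7. The new bond N8-C2 forms and C6-N8 breaks in the same step. C2-N7 drops to a single bond, and C6-N7 rises to a double bond. The saddle point and the minima on both sides were optimised at B3LYP-D3(BJ)/def2-SVP in the gas phase; every other level enters as a single point on these geometries. How high is the barrier for this shift? How far does that number differ from one level to the next, and in which direction?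

Energies are given in electronic energy at B3LYP-D3(BJ)/def2-SVP in the gas phase, unless something else is named, and a barrier is counted from the minimum at the reactant end of the path. The step has a barrier of 47.9 kcal/mol in electronic energy above the minimum at the reactant end of the path at B3LYP-D3(BJ)/def2-SVP in the gas phase. The first single point shows a barrier of 49.1 kcal/mol in electronic energy above the minimum at the reactant end of the path at B3LYP/def2-SVP//B3LYP-D3(BJ)/def2-SVP in the gas phase. The next single point returns a barrier of 48.3 kcal/mol in electronic energy above the minimum at the reactant end of the path at M06-2X/def2-TZVP//B3LYP-D3(BJ)/def2-SVP in the gas phase. The last one gives a barrier of 47.4 kcal/mol in electronic energy above the minimum at the reactant end of the path at ωB97M-V/def2-TZVP//B3LYP-D3(BJ)/def2-SVP in the gas phase.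

Now the two ends of the path, in the same sequence of levels. The step has a reaction energy in electronic energy between the minima at the two ends of the path at B3LYP-D3(BJ)/def2-SVP in the gas phase that comes to -4.4 kcal/mol. Next comes a reaction energy in electronic energy between the minima at the two ends of the path at B3LYP/def2-SVP//B3LYP-D3(BJ)/def2-SVP in the gas phase that comes to -4.3 kcal/mol. Then stands a reaction energy in electronic energy between the minima at the two ends of the path at M06-2X/def2-TZVP//B3LYP-D3(BJ)/def2-SVP in the gas phase that comes to -3.1 kcal/mol. The series closes with a reaction energy in electronic energy between the minima at the two ends of the path at ωB97M-V/def2-TZVP//B3LYP-D3(BJ)/def2-SVP in the gas phase that comes to -2.7 kcal/mol.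

The shifts of the barrier against the level of the geometry come in that sequence as well. For the first single point, in electronic energy in the gas phase, the change from B3LYP-D3(BJ)/def2-SVP to B3LYP/def2-SVP//B3LYP-D3(BJ)/def2-SVP raises the barrier, counted from the minimum at the reactant end of the path, by 1.3 kcal/mol. For the second, in electronic energy in the gas phase, the change from B3LYP-D3(BJ)/def2-SVP to M06-2X/def2-TZVP//B3LYP-D3(BJ)/def2-SVP moves the barrier, counted from the minimum at the reactant end of the path, by 0.4 kcal/mol, which counts as about the same. For the third, in electronic energy in the gas phase, the change from B3LYP-D3(BJ)/def2-SVP to ωB97M-V/def2-TZVP//B3LYP-D3(BJ)/def2-SVP moves the barrier, counted from the minimum at the reactant end of the path, by 0.4 kcal/mol, which counts as about the same.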